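What happens when `CC(C)C[C@@H]1C[C@@H:9]2[CH:1]=[N:4][C@H:5]1[N:3]=[N:2]2` gives up dinitrogen, and how high is the climb?

Let us start with what the drawing shows. C9 and C5 are the two bridgeheads of the bicycle. C9 carries one hydrogen and is bonded to N2, to C1 and to a methylene group. C5 carries one hydrogen and is bonded to N3, to N4 and to the ring carbon that bears the isobutyl group. The isobutyl group therefore sits on the carbon next to C5, and the methylene group links that carbon to C9. Three bridges join C9 and C5: C1 and N4, joined by a double bond; N2 and N3, also joined by a double bond; and the methylene group with the carbon bearing the isobutyl group.

Now the bonds. C9-N2 breaks and N3-C5 breaks. N2-N3 rises to a triple bond and dinitrogen leaves. C9-C1 rises to a double bond, C5-N4 rises to a double bond, and N4-C1 drops to a single bond. The ring that remains is `CC(C)C[C@H]1C=NC=CC1`.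

What would one predict from this alone? The forecaster reasoned that releasing dinitrogen would give a large driving force, so the transition state should lie early. The forecaster argued that the lone pair on N4 would push electron density toward C5 and assist the stretching of N3-C5. It expected N3-C5 to change first, with C9-N2 lagging behind. The forecaster expected no intermediate, since a fragment with only N3-C5 cleaved should be too poorly stabilised to pause. The path should then run in one stage. The forecaster expected that same help at C5 to ease the barrier, and it guessed a figure for it.

Now follow the path from the reactant end. Unless something else is named, an energy here is an electronic energy at B3LYP-D3(BJ)/def2-SVP in the gas phase, and a barrier is counted from the minimum at the reactant end of the path. By bond order is meant the Wiberg bond order in the IAO basis, by charge the IAO charge. Keep your eye on C9-N2 and N3-C5, the two bonds that break.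

Near the top of the climb, at 26% of the stretch of the path in which the bonds change the electronic energy at B3LYP-D3(BJ)/def2-SVP in the gas phase is 8.0 kcal/mol above the minimum at the reactant end of the path, with C9-N2 at 1.85 Å (bond order 0.57), N3-C5 at 1.78 Å (0.61).

Where does the transition state lie on that stretch? The transition state comes at 27% of the stretch of the path in which the bonds change. The blind forecast that the transition state would be early holds: judged by how far the bond changes have come, the transition state is early.

How high is that summit? The calculation finds a barrier of 8.0 kcal/mol in electronic energy above the minimum at the reactant end of the path at B3LYP-D3(BJ)/def2-SVP in the gas phase. Beside it stands a barrier of 11.5 kcal/mol in electronic energy above the minimum at the reactant end of the path at ωB97M-V/def2-TZVP//B3LYP-D3(BJ)/def2-SVP in the gas phase. The blind forecast of 27.0 kcal/mol for the barrier in electronic energy above the minimum at the reactant end of the path at B3LYP-D3(BJ)/def2-SVP in the gas phase lies 19.0 kcal/mol over the calculated value.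

Next, how do the two breaking bonds compare at the summit? At the transition state, C9-N2 and N3-C5 are about equally far along. A useful further mark is the place where each bond passes the middle of its change. C9-N2 is half changed at 33% of the stretch of the path in which the bonds change, and N3-C5 is half changed at 36% of that stretch.

Now the sequence. The blind forecast that N3-C5 would change before C9-N2 along the path stays open: the calculation does not settle it.

As for the shape of the whole path, the forecast that the path would run in one stage holds: the path runs in one stage.

One last look belongs to the product end of the stretch, where the same two bonds can be read once more. At 96% of the stretch of the path in which the bonds change the electronic energy at B3LYP-D3(BJ)/def2-SVP in the gas phase is 19.9 kcal/mol below the minimum at the reactant end of the path, with C9-N2 at 2.55 Å (bond order 0.05), N3-C5 at 2.44 Å (0.06).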